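`COC(=O)C[N+:4](=[CH2:6])[O-:9].N#CC[CH:7]=[CH2:2]>>COC(=O)C[N:4]1[CH2:6][C@@H:7](CC#N)[CH2:2][O:9]1`

`CC[N+:4](=[CH2:6])[O-:9].N#CC[CH:7]=[CH2:2]>>CC[N:4]1[CH2:6][C@@H:7](CC#N)[CH2:2][O:9]1`

One class holds both reactions shown: taken from left to right as drawn, either one is a 1,3-dipolar cycloaddition of a nitrone to an alkene.

The single change between the two structures lies in the group on N4: the (methoxycarbonyl)methyl member has a (methoxycarbonyl)methyl group there, the ethyl member an ethyl group. The left-hand side of each reaction holds two separate molecules. One is the nitrone, in which N4 bears a formal positive charge and a double bond to C6, and O9 bears a formal negative charge. The other is the alkene, the same in both reactions, with its double bond between C7 and C2 and a cyanomethyl group on C7. The right-hand side holds one molecule, with a five-membered ring of N4, C6, C7, C2 and O9 and no formal charges. Two bonds form in both reactions: C6-C7 and O9-C2. C6-N4 drops to a single bond, and C7-C2 drops to a single bond. The changed group sits directly on N4, an atom whose bonds change, on both sides of each reaction; in the product it stands outside the ring. Both groups are bonded to N4 through a methylene carbon, and that carbon separates the ester function of the (methoxycarbonyl)methyl member from N4.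

The four numbers rest on the structures optimised at B3LYP-D3(BJ)/def2-SVP; the reaction energies compared are electronic ones, for the gas phase; both reaction energies are defined alike: the difference between the separate, relaxed molecules of the two sides, with the left-hand side subtracted; which member has the lower, that is the more negative, reaction energy is said only for differences above 1.0 kcal/mol. Taken at B3LYP/def2-SVP, the reaction energy is -28.4 kcal/mol in the (methoxycarbonyl)methyl member's case and -24.5 kcal/mol in the ethyl member's; the difference comes to 3.9 kcal/mol, and the lower value belongs to the (methoxycarbonyl)methyl member. At B3LYP-D3(BJ)/def2-SVP the (methoxycarbonyl)methyl member shows a reaction energy of -35.2 kcal/mol, the ethyl member one of -30.4 kcal/mol; the difference comes to 4.8 kcal/mol, and the lower value belongs to the (methoxycarbonyl)methyl member. Run the ethyl member's reaction forwards and the (methoxycarbonyl)methyl member's backwards, on paper: the energy of that exchange is the ethyl member's reaction energy less the (methoxycarbonyl)methyl member's. Putting B3LYP-D3(BJ)/def2-SVP in place of B3LYP/def2-SVP shifts the (methoxycarbonyl)methyl member's reaction energy by -6.8 kcal/mol and the ethyl member's by -5.9 kcal/mol; that takes the difference from +3.9 kcal/mol to +4.8 kcal/mol: a change of 0.9 kcal/mol. For this class the count runs over 286 pairs, which draw on 353 reactions: this change of level shifts a reaction energy by 6.9 kcal/mol and the difference within a pair by 0.7 kcal/mol, median sizes; in eight pairs out of ten the difference changes by at most 1.4 kcal/mol; ranking is possible at B3LYP/def2-SVP for 188 pairs: at B3LYP-D3(BJ)/def2-SVP the ranking comes out the same in 165, opposite in 2, too close to call in 21; this pair is part of that count. Looking ahead to the next pair of this class, the difference at B3LYP/def2-SVP serves as the estimate at B3LYP-D3(BJ)/def2-SVP, to within 1.4 kcal/mol eight times out of ten; the ranking is kept in 165 of 188 ranked pairs; one reaction energy alone shifts by 6.9 kcal/mol in the median, at least double the 0.7 kcal/mol of a difference; the counts compare one setting with the other and give no verdict on either level. For this pair the rule is off by 0.9 kcal/mol, a miss within the 1.4 kcal/mol that covers eight pairs in ten; at B3LYP/def2-SVP as at B3LYP-D3(BJ)/def2-SVP, the lower reaction energy belongs to the (methoxycarbonyl)methyl member.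

How often such an estimate holds was counted on some computed cases of the class; for further cases it may hold less often.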